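Student: When a paper quotes the barrier for this cycloaddition, which number does it mean?

Tutor: Start with the two molecules as drawn. In `CC(=O)[CH:5]=[N+:2]=[N-:3]` the carbon C5 carries an acetyl group and one hydrogen, and it is joined to N2, which in turn is joined to the terminal N3. In `C1[CH:6]=[CH:1]1` the atoms C6 and C1 share the double bond of a three-membered ring and are bridged by a methylene group. On the way to `CC(=O)[C@@H:5]1[N:2]=[N:3][C@H:1]2C[C@@H:6]12` the bond C5-C6 forms and the bond N3-C1 forms, while C6-C1 and C5-N2 each drop to a single bond.

From the structures alone, the forecaster reasoned that the acetyl group pulls electron density from C5 and should make the climb somewhat harder. The forecaster judged the small ring to be the decisive partner, and it reasoned that its double bond would need hardly any further bending. A low climb was therefore expected. The forecaster also expected a large release of energy, because two new sigma bonds would replace two pi bonds and the three-membered ring would become saturated.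

Now the convention: barriers are counted from the separated molecules; unless something else is named they are given in electronic energy, in the gas phase, at ωB97M-V/def2-TZVP//B3LYP-D3(BJ)/def2-SVP. For this saddle point, whose reacting atoms form a ring of five, the calculation gives an 11.8 kcal/mol barrier in electronic energy above the separated molecules at ωB97M-V/def2-TZVP//B3LYP-D3(BJ)/def2-SVP in the gas phase. On that quantity, the blind forecast of 9.5 kcal/mol for the barrier in electronic energy above the separated molecules at ωB97M-V/def2-TZVP//B3LYP-D3(BJ)/def2-SVP in the gas phase lies 2.3 kcal/mol under the calculated value. The product side lies at a reaction energy in electronic energy between the separate, relaxed molecules of the two sides at ωB97M-V/def2-TZVP//B3LYP-D3(BJ)/def2-SVP in the gas phase that comes to -58.9 kcal/mol. The blind forecast of -54.0 kcal/mol for the reaction energy in electronic energy between the separate, relaxed molecules of the two sides at ωB97M-V/def2-TZVP//B3LYP-D3(BJ)/def2-SVP in the gas phase lies 4.9 kcal/mol over the calculated value.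

Next, change the kind of energy and keep everything else. With the vibrations' lowest level included, the same saddle point has a 13.1 kcal/mol barrier in electronic energy with zero-point energy above the separated molecules at ωB97M-V/def2-TZVP//B3LYP-D3(BJ)/def2-SVP in the gas phase. The enthalpy of activation is the heat content of the transition state minus that of the starting molecules, thermal terms included. Here it appears as a 12.4 kcal/mol barrier in enthalpy above the separated molecules at ωB97M-V/def2-TZVP//B3LYP-D3(BJ)/def2-SVP in the gas phase. The step to free energy is next: going from electronic energy to free energy (harmonic, 1 atm) at B3LYP-D3(BJ)/def2-SVP in the gas phase raises the barrier, counted from the separated molecules, by 13.1 kcal/mol. In absolute terms this means a 24.9 kcal/mol barrier in free energy (harmonic, 1 atm) above the separated molecules at ωB97M-V/def2-TZVP//B3LYP-D3(BJ)/def2-SVP in the gas phase. Treating the low modes differently yields a 25.2 kcal/mol barrier in free energy (low modes after Grimme, 1 atm) above the separated molecules at ωB97M-V/def2-TZVP//B3LYP-D3(BJ)/def2-SVP in the gas phase. Changing the standard state leads to a 23.0 kcal/mol barrier in free energy (harmonic, 1 M) above the separated molecules at ωB97M-V/def2-TZVP//B3LYP-D3(BJ)/def2-SVP in the gas phase.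

Finally, move the starting point of the count. The two partners can first form a complex, and from there the calculation finds a 15.7 kcal/mol barrier in electronic energy above the complex of the two partners at ωB97M-V/def2-TZVP//B3LYP-D3(BJ)/def2-SVP in the gas phase.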